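Which bonds have to be made and broken in `FC(F)(F)[c:6]1[n:7][n:5][n:3](-c2ccccc2Cl)[n:4]1>>FC(F)(F)[C:6]#[N+:4][N-:3]c1ccccc1Cl.[N:7]#[N:5]`? The step drawn here, read from left to right, is a loss of dinitrogen from a 2,5-disubstituted tetrazole to a nitrile imine.

Two bonds break: C6-N7 and N3-N5. Two others change their order, C6-N4 and N5-N7, and no two atoms that stand apart in the reactant end up joined. The step takes one molecule to two.

The reactant is a neutral five-membered ring of one carbon and four nitrogen atoms, running C6, N7, N5, N3, N4 and back to C6. All five ring atoms are reacting atoms. C6, the one ring carbon, bears a trifluoromethyl group outside the ring, so it is bonded to N7, to N4 and to the carbon of that group. N3 is bonded to N5 and N4 in the ring and bears a chlorophenyl group: a benzene ring attached through one of its carbons, with the chlorine on the neighbouring ring carbon, in the ortho position. N7, N5 and N4 carry no substituent, and each is bonded to its two ring neighbours alone. No bond inside the trifluoromethyl group or the chlorophenyl group changes.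

Breaking C6-N7 and N3-N5 opens the ring and splits it into two molecules. N7 and N5 leave as dinitrogen, joined by the triple bond N5-N7. The open chain that remains runs C6, N4, N3: C6-N4 is drawn as a triple bond, N4 bears a formal positive charge, N3 bears a formal negative charge, C6 keeps the trifluoromethyl group and N3 keeps the chlorophenyl group.

Both barriers are electronic energies in the gas phase, counted from the minimum at the reactant end of the path, on geometries from B3LYP-D3(BJ)/def2-SVP. This step's barrier reads 36.8 kcal/mol at B3LYP-D3(BJ)/def2-SVP and 34.2 kcal/mol at B3LYP-D3(BJ)/def2-TZVP, a move by -2.6 kcal/mol. Of its class 55 steps are computed alike: for them that move has a median of -3.4 kcal/mol, and eight of ten lie between -3.7 kcal/mol and -3.3 kcal/mol: this step lies over the upper end of that span. What to allow for on a next step of this class computed alike: 0.3 kcal/mol around the barrier at B3LYP-D3(BJ)/def2-SVP with the class's median added, as in eight of ten or more of these steps. For this step the sum did not come within the allowance: 33.4 kcal/mol, 0.8 kcal/mol from its barrier at B3LYP-D3(BJ)/def2-TZVP; with nothing added the two barriers lie 2.6 kcal/mol apart; this step is itself among the 55 steps counted.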